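The ring of atoms in which the bonds change has five members at the transition state, and the reaction that passes through it is `N#CC/[CH:3]=[S+:4]/[O-:7].FC(F)(F)[C:2]#[C:8]C(F)(F)F>>N#CC[C@H:3]1[S:4][O:7][C:8](C(F)(F)F)=[C:2]1C(F)(F)F`.

Which atoms make up this ring? Three of them, C3, S4 and O7, form a chain in the cyanomethyl partner. The other two, C2 and C8, are the carbons of the triple bond in the alkyne. C3 carries a hydrogen and the cyanomethyl group, S4 bears a formal positive charge and O7 a formal negative charge. C2 and C8 each carry a trifluoromethyl group.

Which new bonds join the partners? The ends of the chain are C3 and O7, and the ends of the triple bond are C2 and C8. C3-C2 forms at one end of the chain. O7-C8 forms at the other. Two bonds form in this one step, and the drawn reaction shows no intermediate between the partners and the ring.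

What becomes of the bonds already present? C3-S4 is drawn double in the reactant and drops to a single bond. C2-C8 is drawn triple in the alkyne and drops to a double bond. S4-O7 is drawn as a single bond on both sides of the arrow. The formal charges on S4 and O7 are absent from the product as drawn.

What does the product look like? It is a ring of five atoms as drawn, running from C3 through S4, O7 and C8 to C2 and back to C3. The double bond of the ring lies between C2 and C8, and each of these carbons keeps its trifluoromethyl group. C3 holds four different substituents: hydrogen, the cyanomethyl group, S4 and C2. It is a stereocentre in the drawn product. No bond of the cyano group changes, and that group stands outside the ring, one methylene away from C3.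

How high is the barrier on the way to this ring?

No structure was relaxed in a solvent: each number there rests on single points at the gas-phase geometries and is set against the gas phase; energies are electronic, at B3LYP-D3(BJ)/def2-SVP, the barrier counted from the complex of the two partners; 0.5 kcal/mol or less counts as about the same. For this step the calculation finds a barrier of 12.3 kcal/mol in the gas phase.

With the conductor-like model, acetonitrile raises the barrier by 0.4 kcal/mol; toluene raises it by 0.2 kcal/mol: both count as about the same as in the gas phase. With SMD, acetonitrile raises the barrier by 0.2 kcal/mol; toluene raises it by 0.2 kcal/mol: both count as about the same as in the gas phase. Which of the two continuum models is used, the conductor-like one or SMD, moves the barrier by no more than 0.5 kcal/mol for either solvent.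

By charge is meant the IAO charge. The labelled atoms are C3, S4 and O7 of the cyanomethyl partner and C2 and C8 of the alkyne, and at them C3-C2 forms, O7-C8 forms, C3-S4 drops to a single bond and C2-C8 drops to a double bond. The labelled atoms bear 0.30 e less charge, whatever its sign, at the transition state than at the reactant end of the path. Take 100 steps computed alike whose labelled atoms bear over 0.10 e less charge, signs aside, at the transition state: acetonitrile in the conductor-like model lowers the barrier in 31 of them, leaves it about the same in 35 and raises it in 34; this step is among the 35 with about the same barrier; in SMD acetonitrile leaves this step's barrier about the same.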